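What does `c1(C[CH:3]=[CH2:6])ccc2c(C(=O)C=CC2=O)c1O.Fc1ccc([C:4]#[N+:1][O-:9])cc1>>O=C1c2c(c(C[C@H:3]3[CH2:6][C:4](=[N:1][O:9]3)c3ccc(F)cc3)ccc2C(C=C1)=O)O` cost in energy, and how long are C6-C4 and C3-O9 at the transition state?

The forecaster thought the alkene would be an ordinary, unactivated monosubstituted one. The forecaster was given the drawings, the bonds that change, the method and what was asked, but no number. The forecaster reasoned that the quinone and its hydroxyl group should have only a small electronic effect on C3 and C6, since a saturated methylene group would separate them from the alkene. The forecaster reasoned that C6-C4 should be shorter than C3-O9 at the saddle, because C4 would have a large frontier orbital coefficient and the terminal C6 would be unhindered. The forecaster reasoned that the barrier would have to pay for bending the linear dipole and for the initial loss of pi bonding. It reasoned that nitrile oxides should be high-energy and very reactive species, and that the reaction should be strongly exothermic. It thought dispersion between the partners should lower the barrier somewhat. The forecaster inferred from all this one value for the barrier and one length each for C6-C4 and C3-O9.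

Now let us read the structures themselves, one molecule at a time.

In kind, the step is a cycloaddition of a nitrile oxide to a terminal alkene.

In the substrate, C3 and C6 are the alkene carbons: C3 carries the methylene group, and C6 is the terminal carbon. In the fluorophenyl nitrile oxide, C4 bears the fluorophenyl ring and is triply bonded to N1, and N1 carries O9. The product has a five-membered ring. In that product C6-C4 and C3-O9 are new bonds, C6-C3 drops to a single bond, and C4-N1 drops to a double bond.

With the drawings clear, we can turn to the numbers.

Behind geometries and energies stands OrbMol v2, a neural network potential. The potential imitates ωB97M-V with def2-TZVPD. A small network trained on like steps at the potential's target DFT level corrected both geometries and energies.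

Numbers mean gas-phase electronic energy, measured from the separated molecules.

Take the height of the climb first, as you asked about it first. The computation returns a barrier of 12.6 kcal/mol. The blind forecast of 11.0 kcal/mol for the barrier was 1.6 kcal/mol too low. The barrier comes from a single starting conformer.

Between the two sides of the equation stands a -52.6 kcal/mol reaction energy between the isolated, relaxed molecules of the two sides.

Next come the bonds, and one definition helps here. Charges and Wiberg bond orders stem from GFN2-xTB.

The saddle point has C6-C4 with a bond order of 0.25 in the transition structure and C3-O9 with a bond order of 0.17. Beside them stand C6-C3 with a bond order of 1.70, C4-N1 with a bond order of 2.06 and N1-O9 with a bond order of 1.38.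

For comparison, the product has C6-C4 measuring 1.51 Å in the path's last minimum and a C3-O9 distance of 1.45 Å at the product end of the path.

Now for your second question. The computed saddle point has C6-C4 measuring 2.21 Å. The forecast of 2.24 Å for C6-C4 came out 0.03 Å too long.

The carbon-oxygen contact in that same structure comes to a C3-O9 distance of 2.30 Å at the transition state. The forecast of 2.42 Å for C3-O9 turned out 0.12 Å too long.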